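I start with the groups on the reacting atoms. The step as drawn is `O=C(C(F)(F)F)/[CH:6]=[S+:9]/[O-:2].COC(=O)CC[C:7]#[CH:3]>>COC(=O)CC[C:7]1=[CH:3][C@@H:6](C(=O)C(F)(F)F)[S:9][O:2]1`. C6 carries one hydrogen and a carbonyl group that bears a trifluoromethyl group, and C6 is double-bonded to S9. S9 carries O2, with a formal plus on sulfur and a formal minus on oxygen. In the alkyne, C3 is the terminal carbon with its hydrogen. C7 carries the chain that ends in the methyl ester.

Now the bonds. C6-C3 forms. O2-C7 forms. These join both ends of the carbon-sulfur-oxygen unit to the alkyne, so a five-membered ring closes in the product, made of C7, C3, C6, S9 and O2. C6-S9 drops to a single bond. C3-C7 is triple in the alkyne and double in the product.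

The step drawn here, read from left to right, is a 1,3-dipolar cycloaddition of a sulfine (a thiocarbonyl oxide) to an alkyne. This sulfine has two forms, and this step starts from the one with the larger group on carbon across from the oxygen; its barrier and reaction energy count from that form alone.

I turn to the saddle point. There the reacting atoms form a ring of five atoms. The saddle point and the minima on both sides were optimised at B3LYP-D3(BJ)/def2-SVP. Each other level is a single point on those structures. I have two open questions. How high is the barrier at each level? How far does the number shift from level to level?

Energies are given in electronic energy at B3LYP-D3(BJ)/def2-SVP in the gas phase and a barrier is counted from the separated molecules, unless something else is named. I begin with the level of the geometry. The calculation gives a barrier of 7.3 kcal/mol above the separated molecules, in electronic energy at B3LYP-D3(BJ)/def2-SVP in the gas phase. For the whole step I have a reaction energy that comes to -69.2 kcal/mol between the separate, relaxed molecules of the two sides, in electronic energy at B3LYP-D3(BJ)/def2-SVP in the gas phase.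

I take PBE0-D3(BJ)/def2-SVP next, with the same basis set. Here I read a barrier of 7.8 kcal/mol above the separated molecules, in electronic energy at PBE0-D3(BJ)/def2-SVP//B3LYP-D3(BJ)/def2-SVP in the gas phase. The whole step has a reaction energy that comes to -76.1 kcal/mol between the separate, relaxed molecules of the two sides, in electronic energy at PBE0-D3(BJ)/def2-SVP//B3LYP-D3(BJ)/def2-SVP in the gas phase. Set against B3LYP-D3(BJ)/def2-SVP, PBE0-D3(BJ)/def2-SVP//B3LYP-D3(BJ)/def2-SVP moves the barrier, counted from the separated molecules, by 0.5 kcal/mol: the two values count as about the same; both barriers are in electronic energy in the gas phase.

That leaves M06-2X/6-311+G(d,p), with another functional and another basis set. On the same structures I get a barrier of 14.6 kcal/mol above the separated molecules, in electronic energy at M06-2X/6-311+G(d,p)//B3LYP-D3(BJ)/def2-SVP in the gas phase. For the whole step I find a reaction energy that comes to -67.6 kcal/mol between the separate, relaxed molecules of the two sides, in electronic energy at M06-2X/6-311+G(d,p)//B3LYP-D3(BJ)/def2-SVP in the gas phase. Set against B3LYP-D3(BJ)/def2-SVP, M06-2X/6-311+G(d,p)//B3LYP-D3(BJ)/def2-SVP raises the barrier, counted from the separated molecules, by 7.3 kcal/mol; both barriers are in electronic energy in the gas phase. Outside that comparison, ωB97M-V/def2-TZVP, which benchmarks usually find more accurate, gives this step a barrier of 20.6 kcal/mol and a reaction energy of -57.0 kcal/mol on the same geometries.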